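Bonds to make and break in `CC(C)C[C:2]#[N+:6][CH-:3]/[C:4](C)=[N:8]/C>>CC(C)C[c:2]1[n:8](C)[c:4](C)[cH:3][n:6]1`: C2-N8 has to form, and no bond has to break outright. As drawn, from left to right, this step is a ring closure of a C-imidoyl nitrile ylide to an imidazole. The reactant is an open chain of five reacting atoms, C2, N6, C3, C4 and N8, with two formal charges on neighbouring atoms. N6 carries the plus charge and is triple-bonded to C2. C3 carries the minus charge, bears one hydrogen, and is bonded to N6 and C4. C2 bears the isobutyl group through its methylene end. C4 bears a methyl group and is double-bonded to N8, which bears a methyl group of its own. The new C2-N8 bond joins the two ends of the chain and closes a five-membered ring. C2-N6, triple in the reactant, is double in a Kekulé drawing of the product. In that same drawing, C3-C4 rises to a double bond and C4-N8 drops to a single bond. The product is a neutral imidazole with no formal charges, and N8 is bonded to C2, C4 and its methyl carbon. The level is B3LYP-D3(BJ)/def2-SVP throughout, and the kind of energy is electronic; the structures are the gas-phase ones throughout, and a solvent model is laid on them in single-point calculations; as its zero a barrier has the reactant at its lowest located minimum. This step's barrier stands at 2.5 kcal/mol in the gas phase and at 2.7 kcal/mol in a conductor-like polarizable continuum model of acetonitrile, and the shift is +0.2 kcal/mol. Among the steps counted for the class, 64 in all, the shifts centre on a median of +0.9 kcal/mol, with eight of ten inside +0.4 kcal/mol to +1.3 kcal/mol; this step, itself counted, lies below that span. When a further step of the class is taken up, the barrier in the gas phase plus 0.9 kcal/mol serves as the estimate of the one in the conductor-like model of acetonitrile, plus or minus 0.5 kcal/mol, the farthest that the span runs from its median; the margin tells how well the one medium's barrier can stand in for the other's, nothing on the continuum model's accuracy; the margin of this class is larger than half of its median shift (0.5 kcal/mol against 0.9 kcal/mol): in eight of ten counted steps the barrier shifts the same way, by +0.4 kcal/mol at one end and +1.3 kcal/mol at the other. This step's barrier by the rule is 2.5 kcal/mol plus 0.9 kcal/mol, which is 3.4 kcal/mol; the barrier computed in the conductor-like model of acetonitrile is 2.7 kcal/mol; the gap, 0.7 kcal/mol, lies outside the margin; without the 0.9 kcal/mol of the rule the gap is 0.2 kcal/mol, the smaller of the two: here the 0.9 kcal/mol takes the estimate further off.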